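`Br[c:4]1[cH:2][cH:8]o[cH:6]1.COC(=O)[C:9](Cl)=[CH2:7]`

Two bonds have to be made here, C8-C7 and C6-C9, and both are new bonds between the two starting molecules. The furan `Br[c:4]1[cH:2][cH:8]o[cH:6]1` carries bromine on C4 and offers its two carbons next to the ring oxygen, C8 and C6. The acrylate `COC(=O)[C:9](Cl)=[CH2:7]` offers its methylene end, C7, and the carbon C9 that bears both the chlorine and the ester group. Inside the furan, C8-C2 drops to a single bond and C4-C6 drops to a single bond, while C2-C4 rises to a double bond. In the alkene, C7-C9 drops to a single bond. What comes out is the oxygen-bridged bicycle `COC(=O)[C@:9]1(Cl)[C@@H:6]2O[C@@H:8]([CH:2]=[C:4]2Br)[CH2:7]1`, with the bromine on the remaining double bond and the chlorine and ester on the carbon beside the bridgehead C6.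

At the saddle point the reacting atoms form a ring of six atoms, the approach is exo and the acrylate is s-cis. That saddle point and the minima on both sides were optimised at B3LYP-D3(BJ)/def2-SVP in the gas phase; every other level named below is a single point on those geometries.

As a bench chemist I want to know what a quoted barrier is worth. How high is this one at the geometry's own level? What do the other levels give for the same saddle point? By how much does each of them differ from the starting value?

A word on bookkeeping comes before any energy: barriers are counted from the separated molecules; unless something else is named they are given in electronic energy, in the gas phase, at B3LYP-D3(BJ)/def2-SVP. The climb to the saddle point comes out as a 13.9 kcal/mol barrier in electronic energy above the separated molecules at B3LYP-D3(BJ)/def2-SVP in the gas phase. With the other basis set under the same functional the calculation finds a 13.8 kcal/mol barrier in electronic energy above the separated molecules at B3LYP-D3(BJ)/6-31G(d)//B3LYP-D3(BJ)/def2-SVP in the gas phase. Next in line stands a 19.1 kcal/mol barrier in electronic energy above the separated molecules at M06-2X/def2-TZVP//B3LYP-D3(BJ)/def2-SVP in the gas phase. The remaining pair of levels starts with a 17.7 kcal/mol barrier in electronic energy above the separated molecules at ωB97X-D/def2-SVP//B3LYP-D3(BJ)/def2-SVP in the gas phase. It ends with a 21.3 kcal/mol barrier in electronic energy above the separated molecules at ωB97X-D/def2-TZVP//B3LYP-D3(BJ)/def2-SVP in the gas phase.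

Now the product side. For the geometry's own level the result is a reaction energy of -12.7 kcal/mol in electronic energy between the separate, relaxed molecules of the two sides at B3LYP-D3(BJ)/def2-SVP in the gas phase. Its sister level has a reaction energy of -14.2 kcal/mol in electronic energy between the separate, relaxed molecules of the two sides at B3LYP-D3(BJ)/6-31G(d)//B3LYP-D3(BJ)/def2-SVP in the gas phase. Then comes a reaction energy of -12.0 kcal/mol in electronic energy between the separate, relaxed molecules of the two sides at M06-2X/def2-TZVP//B3LYP-D3(BJ)/def2-SVP in the gas phase. The last two entries are a reaction energy of -17.1 kcal/mol in electronic energy between the separate, relaxed molecules of the two sides at ωB97X-D/def2-SVP//B3LYP-D3(BJ)/def2-SVP in the gas phase and a reaction energy of -12.3 kcal/mol in electronic energy between the separate, relaxed molecules of the two sides at ωB97X-D/def2-TZVP//B3LYP-D3(BJ)/def2-SVP in the gas phase.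

What remains is the distance of each barrier from the starting value, taken in the same order of levels. In electronic energy in the gas phase, the change from B3LYP-D3(BJ)/def2-SVP to B3LYP-D3(BJ)/6-31G(d)//B3LYP-D3(BJ)/def2-SVP moves the barrier, counted from the separated molecules, by 0.1 kcal/mol, which counts as about the same. In electronic energy in the gas phase, the change from B3LYP-D3(BJ)/def2-SVP to M06-2X/def2-TZVP//B3LYP-D3(BJ)/def2-SVP raises the barrier, counted from the separated molecules, by 5.3 kcal/mol. In electronic energy in the gas phase, the change from B3LYP-D3(BJ)/def2-SVP to ωB97X-D/def2-SVP//B3LYP-D3(BJ)/def2-SVP raises the barrier, counted from the separated molecules, by 3.8 kcal/mol. In electronic energy in the gas phase, the change from B3LYP-D3(BJ)/def2-SVP to ωB97X-D/def2-TZVP//B3LYP-D3(BJ)/def2-SVP raises the barrier, counted from the separated molecules, by 7.4 kcal/mol.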